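`CC(C)O[C:5]1=[CH:9][C@@H:7](C)[S:4](=O)(=O)[CH2:1]1`

When a five-membered ring sheds sulfur dioxide to leave a diene, what separates the path to the E-alkene from the path to the Z-alkene? The ring holds a sulfonyl group, an isopropoxy group on a carbon-carbon double bond, and a methyl group on a ring carbon. Reading round it from the sulfur, S4 is bonded to the methylene carbon C1, C1 to C5, C5 by the double bond to C9, C9 to C7, and C7, which bears the methyl group and one hydrogen, back to S4. The isopropoxy group stands on C5. Sulfur thus has two carbon neighbours, and both links must go for sulfur dioxide to leave. The Z-alkene path is written `CC(C)O[C:5]1=[CH:9][C@@H:7](C)[S:4](=O)(=O)[CH2:1]1>>CC(C)O[C:5](/[CH:9]=[CH:7]\C)=[CH2:1].O=[S:4]=O`, and the E-alkene path `CC(C)O[C:5]1=[CH:9][C@H:7](C)[S:4](=O)(=O)[CH2:1]1>>CC(C)O[C:5](/[CH:9]=[CH:7]/C)=[CH2:1].O=[S:4]=O`. As drawn, the two starting structures are mirror images, but either enantiomer can take either path; the two dienes differ in the geometry about C7-C9. On each path C7-S4 breaks and C1-S4 breaks, and S4 leaves as part of sulfur dioxide. Within the remaining carbon chain, C7-C9 rises to a double bond, C5-C1 rises to a double bond, and C9-C5 drops to a single bond. The changing bonds carry the same labels on both paths. The fork lies in the geometry of the new double bond at C7: the Z-alkene path ends at the diene `[CH2:1]=[C:5](/[CH:9]=[CH:7]\C)OC(C)C`, the E-alkene path at the diene `[CH2:1]=[C:5](/[CH:9]=[CH:7]/C)OC(C)C`, each formed beside `O=[S:4]=O`. Three questions stand open. How far has each carbon-sulfur bond stretched at each transition state? Does one of the two bonds run ahead of the other? And how high is each barrier? To follow the extent of change, bond orders are Wiberg bond orders in the IAO basis, at B3LYP-D3(BJ)/def2-SVP. The optimised structure on the Z-alkene path has 2.47 Å for C7-S4 and 2.08 Å for C1-S4 at the Z-alkene transition state. In the same structure, C7-S4 has made 64% of its change in bond order, and C1-S4 has made 37% of its change in bond order. The E-alkene path has its own optimised structure, with 2.40 Å for C7-S4 and 2.03 Å for C1-S4 at the E-alkene transition state. In that structure, C7-S4 has made 58% of its change in bond order, and C1-S4 has made 32% of its change in bond order. Placed along the two paths, the transition state is central in both paths. Now the heights. What follows is electronic energy at ωB97M-V/def2-TZVP on geometries from B3LYP-D3(BJ)/def2-SVP in the gas phase wherever nothing else is named, with each barrier counted from the reactant at its lowest located minimum. In the calculation, from the E-alkene path to the Z-alkene path the barrier in electronic energy above the reactant at its lowest located minimum at ωB97M-V/def2-TZVP//B3LYP-D3(BJ)/def2-SVP in the gas phase goes up by 6.0 kcal/mol, from 31.2 kcal/mol to 37.2 kcal/mol. On these barriers, the E-alkene path is favoured over the Z-alkene path, of the paths computed. Within each structure, which carbon-sulfur bond has come further? At the Z-alkene transition state, C7-S4 is further along than C1-S4, and at the E-alkene transition state, C1-S4 is less advanced than C7-S4. How does C1-S4 compare across the two structures? C1-S4 at the E-alkene transition state, 2.03 Å, is shorter than that bond at the Z-alkene transition state, 2.08 Å. And the progress of C7-S4? The share of its change in bond order that C7-S4 has made at the Z-alkene transition state, 64%, is larger than that at the E-alkene transition state, 58%. What of the end of each path? At that end, the reaction energy in electronic energy between the separate, relaxed molecules of the two sides at ωB97M-V/def2-TZVP//B3LYP-D3(BJ)/def2-SVP in the gas phase on the Z-alkene path, 20.0 kcal/mol, is higher than that on the E-alkene path, 17.0 kcal/mol. For comparison, the barrier in electronic energy above the reactant at its lowest located minimum at B3LYP-D3(BJ)/def2-SVP in the gas phase on the Z-alkene path, 21.4 kcal/mol, is higher than that on the E-alkene path, 17.5 kcal/mol. Does the barrier go with the C7-S4 distance at the transition state? In this pair the lower barrier in electronic energy above the reactant at its lowest located minimum at ωB97M-V/def2-TZVP//B3LYP-D3(BJ)/def2-SVP in the gas phase goes with the shorter C7-S4 distance at the transition state.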